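Exam question: for the step `C=C[C:5]#[N+:8][O-:3].COC[C:1]#[N:4]>>C=C[c:5]1[n:8][o:3][c:1](COC)[n:4]1`, which bonds change, where does the transition state lie on the path, and how high is the barrier?

Answer. Start with the groups on the reacting atoms. In `C=C[C:5]#[N+:8][O-:3]`, C5 carries a vinyl group and is joined by a triple bond to N8. N8 bears the formal positive charge and is bonded to O3, which bears the formal negative charge. In `COC[C:1]#[N:4]`, C1 carries a methoxymethyl group and is joined by a triple bond to N4, and N4 has no other neighbour. The ends of the two partners are thus C5 and O3 on one side, C1 and N4 on the other.

As drawn, from left to right, this step is a 1,3-dipolar cycloaddition of a nitrile oxide to a nitrile.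

Reading across the arrow, two bonds form: C5-N4 and O3-C1. The product `C=C[c:5]1[n:8][o:3][c:1](COC)[n:4]1` as drawn holds a five-membered ring. Going round that ring, one meets C5, N8, O3, C1 and N4. The vinyl group stays on C5 and the methoxymethyl group stays on C1, and the drawing of the product carries neither of the formal charges of N8 and O3. C5-N8 and N4-C1, both drawn as triple bonds in the partners, are ring bonds in the product, and N8-O3 remains in the ring as a link between its two atoms.

With the ends and the new bonds named, the path can be followed from the reactant end. Two conventions come in here. Unless something else is named, an energy here is an electronic energy at B3LYP-D3(BJ)/def2-SVP in the gas phase, and a barrier is counted from the complex of the two partners. By bond order is meant the Wiberg bond order in the IAO basis, by charge the IAO charge.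

Where does the transition state lie? The transition state lies at 31% of the stretch of the path in which the bonds change.

How far have the forming bonds come at that point? The two forming bonds have made 23% of their change in bond order at the transition state, on average: by that measure (under 40% early, over 60% late) it is early; where it lies on the way, in per cent of the stretch, is another measure.

How high is the barrier? The calculation finds a barrier of 16.3 kcal/mol in electronic energy above the complex of the two partners at B3LYP-D3(BJ)/def2-SVP in the gas phase. Beside it stands a barrier of 18.1 kcal/mol in electronic energy above the complex of the two partners at ωB97M-V/def2-TZVP//B3LYP-D3(BJ)/def2-SVP in the gas phase.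

The distances to read at the next point of the path are those of C5-N4 and O3-C1, the two bonds that form. In the calculation, at 49% of the stretch of the path in which the bonds change the electronic energy at B3LYP-D3(BJ)/def2-SVP in the gas phase is 11.0 kcal/mol above the complex of the two partners, with C5-N4 at 1.80 Å (bond order 0.62), O3-C1 at 2.06 Å (0.39).

The same pair, C5-N4 and O3-C1, is the one to read at the next point as well. Along the computed path, at 97% of that stretch the energy is -35.5 kcal/mol, with C5-N4 at 1.41 Å (bond order 1.14), O3-C1 at 1.46 Å (1.03). At 97% of that stretch the path is not yet at its end: the energy there lies 10.6 kcal/mol above the minimum at the product end of the path. For the step as a whole, the calculation gives a reaction energy of -46.1 kcal/mol in electronic energy between the minima at the two ends of the path at B3LYP-D3(BJ)/def2-SVP in the gas phase.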